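The forecaster had the drawing and the list of changing bonds in front of it, and no number from any calculation: `n1c[nH]c2c1c(ncn2)-c1ccc([C@H](c2ccc(cc2)Cl)[N:2](CCC[CH2:6][Br:5])C)cc1>>c1c(Cl)ccc(c1)[C@H]([N+:2]1(C)CCC[CH2:6]1)c1ccc(-c2c3c(ncn2)[nH]cn3)cc1.[Br-:5]`. As a chemist reads it, N2 is a tertiary amine nitrogen with three carbon groups on it: a methyl group, a diarylmethyl carbon and a chain of four carbons. C6 is the terminal carbon of that chain and carries Br5. N2-C6 forms and C6-Br5 breaks. The product carries a five-membered ring with a positive charge on its nitrogen, and bromide stands apart as an anion. The change drawn is a displacement of bromide by an amine of the same chain, which closes a ring.

The forecaster reasoned that charge would separate in this step. It argued that nothing in the gas phase would shelter the two new charges, and it judged this the main influence on the barrier. The four-carbon tether was expected to reach the back of the carbon-bromine bond only with some bending, at a small cost. The forecaster thought the diarylmethyl group would get in the way of the attack and make the nitrogen a somewhat poorer nucleophile. The large aryl groups should help to carry charge, and bromide should be a good leaving group that stays close to the cation. The forecaster weighed these points against each other and arrived at a figure for the barrier. For the geometry the forecaster expected a late transition state, with the carbon-bromine bond strongly stretched. It reasoned that the charges could only appear with substantial bond formation between N2 and C6, so that distance should be fairly short.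

Now to the calculation. The energies and coordinates are those of OrbMol v2, a neural network potential. Counting starts at the minimum on the reactant side, in gas-phase electronic energy. The step costs a barrier that comes to 29.5 kcal/mol. The blind forecast of 25.0 kcal/mol for the barrier lies 4.5 kcal/mol under the calculated value. Next comes a reaction energy of 10.7 kcal/mol between the two end minima, the products lying together as an ion pair. The barrier is that of a single initial conformer.

Now the two bonds. Wiberg bond orders come from GFN2-xTB. The changing bonds carry a bond order of 0.54 for C6-Br5 at the saddle point and a bond order of 0.34 for N2-C6. For the bond that breaks, the distances are a C6-Br5 distance of 1.95 Å at the reactant end of the path and a C6-Br5 distance of 2.51 Å at the saddle point. The guess of 2.50 Å for C6-Br5 is 0.01 Å shorter than the calculated value. The new bond between N2 and C6 shows N2-C6 at 1.53 Å at the path's end and an N2-C6 distance of 2.02 Å at the saddle point. The forecast of 2.05 Å for N2-C6 is 0.03 Å longer than the calculated value. The potential imitates ωB97M-V/def2-TZVPD. The reaction energy is uphill only because nothing solvates the ions in the gas phase: in a polar solvent such a ring closure runs downhill, to the ammonium salt.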